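What happens to the bonds of this molecule as it closes, how high is the barrier of the step under two kinds of calculation, and what is to be allowed for on a next step of its class?

The bond to be made in `COC[C:7](=[CH2:9])[N-:1][N+:8]#[C:4]c1ccccc1>>COC[C:7]1=[N:1][N:8]=[C:4](c2ccccc2)[CH2:9]1` is C4-C9; every other bond between the labelled atoms stays in place, and the drawn order of some of them changes. The step drawn here, read from left to right, is a 1,5-electrocyclisation of an N-vinyl nitrile imine.

The reactant is an open chain of five atoms, C9, C7, N1, N8 and C4 in that sequence. C9 is a methylene end, joined by a double bond to C7. C7 carries the methoxymethyl group and has a single bond to N1. N1 bears a formal negative charge and has no substituent of its own; a single bond joins it to N8. N8 bears a formal positive charge and has a triple bond to C4. C4 stands at the other end of the chain from C9 and carries the phenyl group.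

Between these two chain ends the new bond C4-C9 forms. In the same step C7-C9 drops to a single bond and N1-C7 rises to a double bond. C4-N8, drawn triple in the reactant, is drawn double in the product. The product is a neutral five-membered ring with two adjacent nitrogens. Both formal charges are gone, and C9 is now a ring methylene between C4, still holding its phenyl group, and C7, still holding its methoxymethyl group.

Electronic energies in the gas phase, barriers from the reactant at its lowest located minimum; both levels on geometries from B3LYP-D3(BJ)/def2-SVP. This step's barrier reads 18.6 kcal/mol at B3LYP/def2-SVP and 18.4 kcal/mol at B3LYP-D3(BJ)/def2-SVP, a move by -0.2 kcal/mol. The 99 steps of its class computed alike show -1.5 kcal/mol in the median for that change, eight of ten between -2.0 kcal/mol and -0.7 kcal/mol: this step lies over the upper end of that span. In eight of ten or more of these steps the class's median, added to the barrier at B3LYP/def2-SVP, gave the barrier at B3LYP-D3(BJ)/def2-SVP to within 0.8 kcal/mol: on a next step of the class computed alike allow for that much. For this step the sum did not come within the allowance: 17.1 kcal/mol, 1.3 kcal/mol from its barrier at B3LYP-D3(BJ)/def2-SVP; with nothing added the two barriers lie 0.2 kcal/mol apart; this step is one of the 99 steps counted.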